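`C[c:8]1[n:6][n:10][cH:7][n:1][n:5]1.[CH2:9]=[CH2:11]`

Both reactions start from the same six-membered ring, `C[c:8]1[n:6][n:10][cH:7][n:1][n:5]1`. It carries a methyl group on C8 and a hydrogen on C7, and in both reactions two bonds form: C8-C9 and C7-C11. The hydrogen member runs as `C[c:8]1[n:6][n:10][cH:7][n:1][n:5]1.[CH2:9]=[CH2:11]>>C[C@@:8]12[N:6]=[N:10][C@@H:7]([N:1]=[N:5]1)[CH2:11][CH2:9]2`. The trifluoromethyl member takes `C=CC(F)(F)F` as its partner in place of `C=C`.

One thing differs, and a careful reader wants its address before anything else. It is the group on C9, hydrogen in one member and trifluoromethyl in the other. C9 gains a bond in the step, and the group stands directly on that reacting atom. C11 stays a methylene end in both members.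

What has to be known? How high is each barrier? What happens at C8-C9, the bond at the changed carbon, and at its partner C7-C11? How evenly do the two change, and where does each reaction end?

The barrier comes first, and barriers are counted from the separated molecules; unless something else is named they are given in electronic energy, in the gas phase, at ωB97M-V/def2-TZVP//B3LYP-D3(BJ)/def2-SVP. In the calculation, going from the hydrogen member to the trifluoromethyl member raises the barrier in electronic energy above the separated molecules at ωB97M-V/def2-TZVP//B3LYP-D3(BJ)/def2-SVP in the gas phase by 4.9 kcal/mol, from 12.3 kcal/mol to 17.2 kcal/mol.

That is an energy, and the structures at the saddle point remain a separate question. Any claim about them needs a measure, and here bond orders are Wiberg bond orders in the IAO basis, at B3LYP-D3(BJ)/def2-SVP. How far have the two forming bonds come? The two members are about the same in the mean share of their change in bond order that the two forming bonds have made, the share of its change in bond order that C8-C9 has made and the share of its change in bond order that C7-C11 has made, all at the transition state. For the hydrogen member alone, at the transition state of the hydrogen member, C7-C11 and C8-C9 are about equally far along. Where on the path do the saddle points stand? Here the transition state is early in both members.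

Is the even progress of the two bonds equally even in both members? The synchronicity at the transition state of the trifluoromethyl member, 0.91, is smaller than that at the transition state of the hydrogen member, 0.97.

Now the far end of the path. The drawn products are `C[C@:8]12[CH2:9][CH2:11][C@H:7]([N:1]=[N:5]1)[N:10]=[N:6]2` and `C[C@:8]12[N:6]=[N:10][C@H:7]([CH2:11][C@@H:9]1C(F)(F)F)[N:1]=[N:5]2`. In each, C9-C11 drops to a single bond, and N5-N1 and N6-N10 rise to double bonds. What does the whole step release or demand? The reaction energy in electronic energy between the separate, relaxed molecules of the two sides at ωB97M-V/def2-TZVP//B3LYP-D3(BJ)/def2-SVP in the gas phase for the hydrogen member, -27.8 kcal/mol, is lower than that for the trifluoromethyl member, -25.1 kcal/mol.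

One check remains: what do the barriers look like at the level of the geometries? There, the barrier in electronic energy above the separated molecules at B3LYP-D3(BJ)/def2-SVP in the gas phase for the trifluoromethyl member, 12.3 kcal/mol, is higher than that for the hydrogen member, 8.6 kcal/mol.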